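`Fc1ccc(C/[N:9]=[C:5](\S)[N:1]2[CH2:3][CH2:6][CH:4]([c:8]3c[nH]cn3)[CH2:2][CH2:7]2)cc1`

The part that moves is the saturated ring C3-C6-C4-C2-C7-N1, and every other feature of the molecule is read from its attachment to that ring: `Fc1ccc(C/[N:9]=[C:5](\S)[N:1]2[CH2:3][CH2:6][CH:4]([c:8]3c[nH]cn3)[CH2:2][CH2:7]2)cc1`

No bond forms or breaks: this is a piperidine ring moving out of its chair.

The ring holds a single nitrogen, N1, bonded to C3 and C7, and the carbon opposite it, C4, is bonded to C6 and C2. The atoms C3, C6, C2 and C7 are plain methylene groups, and they carry no substituents. Two groups therefore hang from the ring, one at each end. At C4 sits C8, a carbon of an imidazole ring, and C4 also keeps one hydrogen. At N1 sits C5, which bears a sulfur atom with its hydrogen and a double bond to N9. From N9, a methylene group leads to a benzene ring with fluorine at the far end.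

Behind both energies and geometries stands the neural network potential OrbMol v2.

The drawing gives connections alone, and it leaves several matters open. Where does C8 stand on C4 in the starting chair? Does that placement make this chair the lower of the two? Into what form does the ring go? How far has the ring's pucker changed by the saddle point? Does N1 keep its shape along the way, and how flat is the unit about C5-N1 at the top? How high does the barrier lie, and where does the final form lie?

The potential approximates ωB97M-V/def2-TZVPD.

Take the geometry first. C8 on C4 is axial in the starting chair. A chair with an axial group need not be the lower of the ring's two chairs. A chair lies at the start and a twist-boat at the end. At the saddle point the total pucker of the ring comes to 0.56 Å; it is 0.56 Å in the chair and 0.75 Å in the twist-boat. At the transition state the angle sum at N1 comes to 354°; it is about 350° in the chair and about 360° in the twist-boat. The departure from flat about C5-N1 measures about 5° at the saddle.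

Numbers mean gas-phase electronic energy, counted from the first minimum.

The chair must cross a barrier of 9.2 kcal/mol.

The path began from one starting conformer.

The twist-boat faces 6.5 kcal/mol for the reverse step. Counted from the start, the final form is 2.7 kcal/mol higher.

Other ways out of this chair, and the other chair, were not computed.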